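`C/[N:1]=[N+:8](\[CH2-:2])[CH2:4]C`

C2-C4 has to be made and C4-N8 has to be broken in the step `C/[N:1]=[N+:8](\[CH2-:2])[CH2:4]C>>C/[N:1]=[N:8]\[CH2:2][CH2:4]C`. What changes in this step is this: a carbon-carbon bond forms and a carbon-nitrogen bond breaks; the class of this step holds steps that start from one molecule, taken from a public data set and computed anew, that share one pattern of such changes with it. In the steps of one class the same bonds change and the same ones share an atom; the members have at most 10 non-hydrogen atoms.

What is the starting molecule? It is `[CH2-:2]/[N+:8]([CH2:4]C)=[N:1]\C`, one molecule with two opposite formal charges and no net charge. N8 carries the formal positive charge and has three neighbours: N1 through a double bond, C2 and C4. C2 is a methylene end with the formal negative charge, and N8 is its one neighbour among the heavy atoms. C4 is the methylene of an ethyl group. N1 bears a methyl group.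

Which way does the ethyl group travel? Its C4 end leaves N8 and binds to C2, the carbon next to N8. At the saddle point, C2, C4 and N8 form a ring of three atoms, and N1 lies outside it.

What is new in the product? `C[CH2:4][CH2:2]/[N:8]=[N:1]\C` has a propyl group on N8, its chain running through the new C2-C4 bond, and the formal charges on N8 and C2 are gone: it is a neutral azo compound, with N8 bearing two neighbours.

Geometries from B3LYP-D3(BJ)/def2-SVP; on them electronic energies in the gas phase, barriers from the minimum at the reactant end of the path.

Between B3LYP/def2-SVP and B3LYP-D3(BJ)/def2-SVP this step's barrier moves by -0.2 kcal/mol: from 62.6 kcal/mol to 62.4 kcal/mol. That move has a median of +0.3 kcal/mol in its class (155 steps computed alike) and runs from -0.3 kcal/mol to +0.8 kcal/mol in eight of ten: this step lies inside that span. The class's median move is small, +0.3 kcal/mol, so it is the allowance that counts; the barrier at B3LYP-D3(BJ)/def2-SVP of a next step computed alike is estimated by its barrier at B3LYP/def2-SVP with the class's median added, give or take 0.6 kcal/mol: the sum lay that near in eight of ten or more of the steps counted. Taken as it is, this step's barrier at B3LYP/def2-SVP misses the one at B3LYP-D3(BJ)/def2-SVP by 0.2 kcal/mol; the sum with the median, 62.9 kcal/mol, is 0.5 kcal/mol off, within the allowance; here the barrier at B3LYP/def2-SVP taken as it is lies nearer than the sum. This step is itself among the 155 steps counted.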